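In the reactant `CO[C:5](=[CH2:3])[O:9][CH2:4]/[CH:6]=[CH:2]/C(F)F` an oxygen atom, O9, links two unsaturated fragments. On one side stands C5, which carries a methoxy group and is doubly bonded to the terminal methylene C3. On the other side O9 is bonded to the methylene C4, whose neighbour C6 is doubly bonded to C2, and C2 bears a difluoromethyl group in a trans arrangement across that double bond. In the product `CO[C:5]([CH2:3][C@H:2](C(F)F)[CH:6]=[CH2:4])=[O:9]` the atoms are joined differently. C3-C2 forms and O9-C4 breaks. C5-O9 rises to a double bond and C4-C6 rises to a double bond, while C3-C5 drops to a single bond and C6-C2 drops to a single bond. C5 thereby ends as the carbon of a methyl ester, C2 becomes a stereocentre that keeps its difluoromethyl group, and C6 and C4 make up a vinyl group. At the transition state the reacting atoms form a ring of six atoms, in the boat shape.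

From the structures alone, the forecaster reasoned that the methoxy group on C5 would ease the rearrangement relative to an allyl vinyl ether lacking it. The difluoromethyl group on C2 was expected to work slightly against bond formation at that terminus. The forecaster thought that the boat shape would suffer from eclipsing contacts and from poorer orbital overlap, so the barrier should lie noticeably above that of a chair path. For the energy of reaction, the forecaster argued that exchanging a carbon-carbon double bond and a carbon-oxygen single bond for a carbonyl group and a carbon-carbon single bond should release energy, and that the methoxy group would add to this by stabilising the ester.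

A barrier needs a convention, and it is this: barriers are counted from the reactant at its lowest located minimum; unless something else is named they are given in electronic energy, in the gas phase, at ωB97M-V/def2-TZVP//B3LYP-D3(BJ)/def2-SVP. For this saddle point the calculation gives a barrier of 28.1 kcal/mol in electronic energy above the reactant at its lowest located minimum at ωB97M-V/def2-TZVP//B3LYP-D3(BJ)/def2-SVP in the gas phase. Concerning the height of the boat path, the blind forecast of 28.0 kcal/mol for the barrier in electronic energy above the reactant at its lowest located minimum at ωB97M-V/def2-TZVP//B3LYP-D3(BJ)/def2-SVP in the gas phase came out 0.1 kcal/mol too low, which counts as a hit. The two sides of the step are separated by a reaction energy of -36.9 kcal/mol in electronic energy between the separate, relaxed molecules of the two sides at ωB97M-V/def2-TZVP//B3LYP-D3(BJ)/def2-SVP in the gas phase. The blind forecast of -22.0 kcal/mol for the reaction energy in electronic energy between the separate, relaxed molecules of the two sides at ωB97M-V/def2-TZVP//B3LYP-D3(BJ)/def2-SVP in the gas phase came out 14.9 kcal/mol too high.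

The starting point of the count is one variable. Counted along the path itself, the same saddle point has a barrier of 22.7 kcal/mol in electronic energy above the minimum at the reactant end of the path at ωB97M-V/def2-TZVP//B3LYP-D3(BJ)/def2-SVP in the gas phase.

The level of theory is another: on the geometries optimised at B3LYP-D3(BJ)/def2-SVP, the saddle point's and those of the minima on both sides, the barrier in electronic energy above the reactant at its lowest located minimum in the gas phase comes to 23.0 kcal/mol at B3LYP-D3(BJ)/def2-SVP, 21.2 kcal/mol at B3LYP-D3(BJ)/6-31G(d), 28.6 kcal/mol at M06-2X/6-311+G(d,p) and 28.1 kcal/mol at ωB97M-V/def2-TZVP. Set against the geometry's own level, in electronic energy in the gas phase, the change from B3LYP-D3(BJ)/def2-SVP to B3LYP-D3(BJ)/6-31G(d)//B3LYP-D3(BJ)/def2-SVP lowers the barrier, counted from the reactant at its lowest located minimum, by 1.8 kcal/mol. For the other functional, in electronic energy in the gas phase, the change from B3LYP-D3(BJ)/def2-SVP to M06-2X/6-311+G(d,p)//B3LYP-D3(BJ)/def2-SVP raises the barrier, counted from the reactant at its lowest located minimum, by 5.7 kcal/mol.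

The medium comes at the end. For toluene, going from the gas phase to the SMD (solvation model based on density) continuum model of toluene at B3LYP-D3(BJ)/def2-SVP, in electronic energy, moves the barrier, counted from the reactant at its lowest located minimum, by 0.3 kcal/mol, which counts as about the same. For acetonitrile, going from the gas phase to the SMD (solvation model based on density) continuum model of acetonitrile at B3LYP-D3(BJ)/def2-SVP, in electronic energy, moves the barrier, counted from the reactant at its lowest located minimum, by 0.5 kcal/mol, which counts as about the same.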